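`Cc1ccc[n:9]c1.CC(C)[C:3](=[O:6])[O:4][OH:8]`

The nitrogen N9 sits in a pyridine ring. Both of its ring neighbours carry hydrogen, and the methyl group stands on the next ring carbon along one side. The second molecule holds a chain of atoms: H8 on O8, O8 on O4, O4 on C3. C3 also holds O6 by a double bond and carries an isopropyl group. O8 thus has O4 on one side and H8 on the other, and O6 stands two bonds from O4.

Drawn in full, the step runs `Cc1ccc[n:9]c1.CC(C)[C:3](=[O:6])[O:4][OH:8]>>Cc1ccc[n+:9]([O-:8])c1.CC(C)[C:3]([OH:6])=[O:4]`

The step drawn here, read from left to right, is an oxidation of a pyridine at nitrogen to its N-oxide by a peracid.

Reading the two sides against each other, two bonds form, N9-O8 and H8-O6, and two break, O8-H8 and O8-O4. O8 leaves O4 for N9, and H8 leaves O8 for O6. On the drawing, O4-C3 rises to a double bond and C3-O6 drops to a single bond. N9 ends with a positive formal charge and O8 with a negative one.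

The level is B3LYP-D3(BJ)/def2-SVP in the gas phase, the energies are given in electronic energy and a barrier is counted from the complex of the two partners, unless something else is named. The charges are IAO charges and the bond orders are of Wiberg's kind, in the IAO basis.

How far apart do N9 and O8 stand on the way to the transition state? In the calculation, the point at 25% of the stretch of the path in which the bonds change has an electronic energy at B3LYP-D3(BJ)/def2-SVP in the gas phase of 23.5 kcal/mol above the complex of the two partners, with 1.97 Å for N9-O8 (bond order 0.30), 1.66 Å for H8-O6 (0.13), 1.00 Å for O8-H8 (0.72), 1.72 Å for O8-O4 (0.64).

Where does the transition state lie? In the optimised path, the transition state is reached at 44% of the stretch of the path in which the bonds change. How high is the barrier there? The calculation arrives at a 25.5 kcal/mol barrier at B3LYP-D3(BJ)/def2-SVP in the gas phase, in electronic energy, above the complex of the two partners. Beside it stands a 31.3 kcal/mol barrier at ωB97M-V/def2-TZVP//B3LYP-D3(BJ)/def2-SVP in the gas phase, in electronic energy, above the complex of the two partners. How far have the bonds come there? At the transition state the four forming and breaking bonds stand, on average, at 29% of their change in bond order; under 40% counts as early and over 60% as late, so it is early; the per cent of the stretch measures something else, the place on the way.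

Which has come further at the transition state, O8-O4 or N9-O8? In the calculation, at the transition state, O8-O4 is further along than N9-O8. And O8-O4 against O8-H8? O8-O4 is further along than O8-H8 at the transition state.

Do the four bonds change together or one after the other? Along the path O8-O4 changes before N9-O8, and along the path N9-O8 changes before H8-O6. Where does O8-H8 come in? Along the path N9-O8 changes before O8-H8. At what place on the path does each bond reach the middle of its change? O8-O4 is half changed at 40% of the stretch of the path in which the bonds change, and N9-O8 is half changed at 57% of that stretch. For the transfer of H8, H8-O6 is half changed at 83% of that stretch, and O8-H8 is half changed at 89% of that stretch. Along the path the bonds change in one stage.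

The bonds to look at next are O8-O4 and H8-O6; in the computed path, the point at 49% of the stretch of the path in which the bonds change has an electronic energy at B3LYP-D3(BJ)/def2-SVP in the gas phase of 25.3 kcal/mol above the complex of the two partners, with 1.77 Å for N9-O8 (bond order 0.55), 1.59 Å for H8-O6 (0.18), 1.02 Å for O8-H8 (0.68), 1.94 Å for O8-O4 (0.39).

The path goes on beyond the point at 49% of that stretch: the energy there is still 56.0 kcal/mol above the minimum at the product end of the path. For the whole step the calculation gives a reaction energy of -30.7 kcal/mol at B3LYP-D3(BJ)/def2-SVP in the gas phase, in electronic energy, between the minima at the two ends of the path.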